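Question: for the reaction `CC(=O)[C:3](=O)[NH2:9].O=[C:8]=[NH:5]>>CC(=O)[C:3](=O)[NH:5][C:8](=O)[NH2:9]`, how high is the barrier, how long are the changing bonds at the saddle point, and what does the transition state look like?

On seeing the structures, the forecaster thought of an insertion of the isocyanate into the amide bond of the keto amide. As drawn, `CC(=O)[C:3](=O)[NH2:9]` carries the amide nitrogen N9 on the carbonyl carbon C3, and `O=[C:8]=[NH:5]` has N5 doubly bonded to C8. In the product `CC(=O)[C:3](=O)[NH:5][C:8](=O)[NH2:9]`, N5 sits between C3 and C8, and N9 is attached to C8. So C8-N9 forms, N5-C3 forms, and C3-N9 breaks. At the transition state the four reacting atoms make up a ring of four atoms.

The forecaster reasoned that a ring of this size would be costly to build. It reasoned that N9 would be a weak nucleophile, since its lone pair was thought to be shared with the neighbouring carbonyl group and, beyond it, with the ketone carbonyl; that last part is mistaken, as the ketone is cross-conjugated and the lone pair is shared only with the amide carbonyl. The forecaster judged C8 to be a strong electrophile, so it expected the contact C8-N9 to be largely formed at the transition state without much cost. The costly parts, in the forecaster's view, would be the attack of N5 on C3 and the loosening of C3-N9, whose partial double-bond character would have to be given up. The forecaster thought that the keto group next to C3 would help N5 to add, but it expected the small ring and the poor donor quality of N9 to keep the barrier high. For C3-N9 the forecaster expected a bond that is stretched but still a good distance from broken. The forecaster pictured a transition state that would stand between reactants and product in character.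

The RGD1 data set reports no path followed from this saddle point at a DFT level; it assigned the saddle point to this reaction with a trained classifier. The saddle point and the energies are the set's: electronic energies at B3LYP-D3/TZVP in the gas phase, each side as the set optimised it, each molecule on its own. Ours, at B3LYP-D3(BJ)/def2-SVP on the set's geometries, are the bond orders (Wiberg, IAO basis) and the IAO charges.

The geometry comes before the energies. In the optimised saddle point one finds C8-N9 measuring 1.57 Å at the transition state. The forecast of 1.55 Å for C8-N9 came out 0.02 Å too short, which counts as a hit. The bond order belonging to this contact is given as a C8-N9 bond order of 0.74. The amide bond that breaks appears with C3-N9 measuring 1.61 Å, and it keeps a C3-N9 bond order of 0.72. On this second length, the forecast of 1.85 Å for C3-N9 came out 0.24 Å too long. The third side of the ring is the bond between the isocyanate nitrogen and the amide carbon: N5-C3 at the transition state, 1.83 Å, is longer than C8-N9, 1.57 Å. The fourth side is the former double bond of the isocyanate, for which the analysis yields an N5-C8 bond order of 1.41 at the transition state.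

How far has each bond come? For the two forming bonds, C8-N9 stands at 61% of its change in bond order, and N5-C3 stands at 40% of its change in bond order. For the breaking bond, C3-N9 stands at 43% of its change in bond order. At the transition state, N5-C3 is less advanced than C8-N9. Over the whole ring, on average the three forming and breaking bonds stand at 48% of their change in bond order at the transition state. As to the character of the saddle point, the blind forecast that the transition state would be central holds: the saddle point is central.

Now the energies. The product side comes out with a -19.0 kcal/mol reaction energy. The way back to the amide and the isocyanate has a reverse barrier of 50.8 kcal/mol above the product. In the forward direction the calculation gives a 31.8 kcal/mol barrier above the separate reactants. With regard to that height, the blind forecast of 36.0 kcal/mol for the barrier came out 4.2 kcal/mol too high.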